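Question: for the ring-forming addition of `C=C/C=C/C(F)(F)F` to `C=CC(=O)NC`, how does the computed barrier differ among the levels applied to one set of optimised structures?

Answer. Start with the groups as drawn. In the diene `FC(F)(F)/[CH:7]=[CH:4]/[CH:1]=[CH2:8]` the trifluoromethyl group sits on C7, one end of the four-carbon chain C7, C4, C1, C8; the other end, C8, is a plain methylene carbon. In the alkene `CNC(=O)[CH:2]=[CH2:9]` the methylamide group sits on C2, and C9 is again a methylene end. The product `CNC(=O)[C@H:2]1[C@@H:7](C(F)(F)F)[CH:4]=[CH:1][CH2:8][CH2:9]1` has C7 joined to C2 and C8 joined to C9, so the two substituted carbons become neighbours in a six-membered carbocycle. Two bonds form, C8-C9 and C7-C2. C8-C1 drops to a single bond, C4-C7 drops to a single bond and C9-C2 drops to a single bond, while C1-C4 rises to a double bond. At the saddle point the reacting atoms form a ring of six atoms, with the diene s-cis and the approach endo.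

The saddle point and the minima on both sides were optimised once, and every other level is a single point on those structures. The convention for all energies below: the level is B3LYP-D3(BJ)/def2-SVP in the gas phase and the energies are given in electronic energy, unless something else is named; a barrier is counted from the separated molecules.

What does a change of level do to the barrier of this step? What does the dispersion term contribute? How high is the barrier in each case?

The shifts come before the barriers. As to the dispersion term, at B3LYP-D3(BJ)/def2-SVP, in electronic energy, the D3(BJ) dispersion term lowers the barrier, counted from the separated molecules, by 11.8 kcal/mol. With the other basis set, set against B3LYP-D3(BJ)/def2-SVP, B3LYP-D3(BJ)/6-31G(d)//B3LYP-D3(BJ)/def2-SVP moves the barrier, counted from the separated molecules, by 0.0 kcal/mol, which counts as about the same, both in electronic energy in the gas phase. Turning to the next method in line, set against B3LYP-D3(BJ)/def2-SVP, PBE0-D3(BJ)/def2-SVP//B3LYP-D3(BJ)/def2-SVP lowers the barrier, counted from the separated molecules, by 1.3 kcal/mol, both in electronic energy in the gas phase. For the remaining level, set against B3LYP-D3(BJ)/def2-SVP, ωB97X-D/6-311+G(d,p)//B3LYP-D3(BJ)/def2-SVP raises the barrier, counted from the separated molecules, by 8.3 kcal/mol, both in electronic energy in the gas phase.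

Now the barriers themselves, in the same order of levels. The geometry's own level yields a barrier in electronic energy above the separated molecules at B3LYP-D3(BJ)/def2-SVP in the gas phase that comes to 6.9 kcal/mol. Leaving out the dispersion term, the calculation gives a barrier in electronic energy above the separated molecules at B3LYP/def2-SVP//B3LYP-D3(BJ)/def2-SVP in the gas phase that comes to 18.6 kcal/mol. The single point with the other basis set has a barrier in electronic energy above the separated molecules at B3LYP-D3(BJ)/6-31G(d)//B3LYP-D3(BJ)/def2-SVP in the gas phase that comes to 6.9 kcal/mol. Next comes a barrier in electronic energy above the separated molecules at PBE0-D3(BJ)/def2-SVP//B3LYP-D3(BJ)/def2-SVP in the gas phase that comes to 5.5 kcal/mol. The list of barriers ends with a barrier in electronic energy above the separated molecules at ωB97X-D/6-311+G(d,p)//B3LYP-D3(BJ)/def2-SVP in the gas phase that comes to 15.2 kcal/mol.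

The reaction energies, product against the two starting molecules, take the same order. The optimised structures show a reaction energy of -47.1 kcal/mol in electronic energy between the separate, relaxed molecules of the two sides at B3LYP-D3(BJ)/def2-SVP in the gas phase. Then there is a reaction energy of -36.7 kcal/mol in electronic energy between the separate, relaxed molecules of the two sides at B3LYP/def2-SVP//B3LYP-D3(BJ)/def2-SVP in the gas phase. The third entry is a reaction energy of -46.4 kcal/mol in electronic energy between the separate, relaxed molecules of the two sides at B3LYP-D3(BJ)/6-31G(d)//B3LYP-D3(BJ)/def2-SVP in the gas phase. The fourth is a reaction energy of -56.7 kcal/mol in electronic energy between the separate, relaxed molecules of the two sides at PBE0-D3(BJ)/def2-SVP//B3LYP-D3(BJ)/def2-SVP in the gas phase. The fifth is a reaction energy of -46.7 kcal/mol in electronic energy between the separate, relaxed molecules of the two sides at ωB97X-D/6-311+G(d,p)//B3LYP-D3(BJ)/def2-SVP in the gas phase.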